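`CC[C:4]1=[CH:2][CH:5]=[CH:3]C1.O=C[C:6](F)=[CH2:9]`

The bonds change within a ring of six atoms: C4, C2, C5 and C3 of `CCC1=CC=CC1`, and C6 and C9 of `C=C(F)C=O`. The labelled reaction is `CC[C:4]1=[CH:2][CH:5]=[CH:3]C1.O=C[C:6](F)=[CH2:9]>>CC[C@:4]12C[C@H:3]([CH:5]=[CH:2]1)[CH2:9][C@@:6]2(F)C=O`. Two bonds form, C4-C6 and C3-C9. C4-C2 drops to a single bond, C5-C3 drops to a single bond and C6-C9 drops to a single bond, while C2-C5 rises to a double bond. C4 carries the ethyl group; C6 carries the fluorine and the aldehyde group. The saddle point located for this step is the exo one, with the aldehyde's carbonyl group s-cis to the C6-C9 double bond.

How high is the barrier of this saddle point? In which kind of energy is it quoted, and from which starting point is it counted? One saddle point answers with several numbers, and a convention has to be fixed beforehand: unless something else is named, an energy here is an electronic energy at ωB97M-V/def2-TZVP on geometries from B3LYP-D3(BJ)/def2-SVP in the gas phase, and a barrier is counted from the separated molecules.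

In that convention the calculation finds a barrier in electronic energy above the separated molecules at ωB97M-V/def2-TZVP//B3LYP-D3(BJ)/def2-SVP in the gas phase that comes to 11.1 kcal/mol. With the vibrational ground level included, the same climb appears as a barrier in electronic energy with zero-point energy above the separated molecules at ωB97M-V/def2-TZVP//B3LYP-D3(BJ)/def2-SVP in the gas phase that comes to 13.1 kcal/mol. Thermal terms then lead to a barrier in enthalpy above the separated molecules at ωB97M-V/def2-TZVP//B3LYP-D3(BJ)/def2-SVP in the gas phase that comes to 12.4 kcal/mol.

The free energy of activation is the difference in free energy between the transition state and the chosen starting point, and it is the quantity that enters the rate constant in transition state theory. For this step the computed value is a barrier in free energy (harmonic, 1 atm) above the separated molecules at ωB97M-V/def2-TZVP//B3LYP-D3(BJ)/def2-SVP in the gas phase that comes to 26.4 kcal/mol. The size of this change of kind can be read at the level of the geometries: going from electronic energy to free energy (harmonic, 1 atm) at B3LYP-D3(BJ)/def2-SVP in the gas phase raises the barrier, counted from the separated molecules, by 15.3 kcal/mol. Treating the soft vibrations differently yields a barrier in free energy (low modes after Grimme, 1 atm) above the separated molecules at ωB97M-V/def2-TZVP//B3LYP-D3(BJ)/def2-SVP in the gas phase that comes to 26.8 kcal/mol. What does the standard state do to the number? Referred to the other standard state, the harmonic result is a barrier in free energy (harmonic, 1 M) above the separated molecules at ωB97M-V/def2-TZVP//B3LYP-D3(BJ)/def2-SVP in the gas phase that comes to 24.5 kcal/mol.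

The second question concerns the zero. The two molecules form a complex on their way to the saddle point, and this complex is a starting point of its own. Taken from there, the step has a barrier in electronic energy above the complex of the two partners at ωB97M-V/def2-TZVP//B3LYP-D3(BJ)/def2-SVP in the gas phase that comes to 16.9 kcal/mol. From the same zero the optimised structures give a barrier in free energy (harmonic, 1 M) above the complex of the two partners at ωB97M-V/def2-TZVP//B3LYP-D3(BJ)/def2-SVP in the gas phase that comes to 20.4 kcal/mol. How far apart do the two zeros lie at the level of the geometries? There, counted from the complex of the two partners the barrier in electronic energy at B3LYP-D3(BJ)/def2-SVP in the gas phase is 8.4 kcal/mol higher than counted from the separated molecules. The depth of the complex is no sharp number here: in a double-zeta basis close partners borrow each other's basis functions, and that lowers both the complex and the transition state by a few kcal/mol against the separated molecules.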